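Which bonds does the step `CC(=O)N[CH2:1][CH2:6][S@@:2](C)=[O:4]>>CC(=O)N[CH:1]=[CH2:6].C[S:2][OH:4]` make and break at H1, O4, C1, C6 and S2, and what stands on each side? As drawn, from left to right, this step is a sulfoxide syn elimination. H1 passes from C1 to O4: H1-O4 forms and H1-C1 breaks. C6-S2 breaks as well. The reactant is an acetamide whose nitrogen carries a chain of two carbons. C1 is bonded to that nitrogen and holds H1 and one further hydrogen, and C6 links C1 to S2. S2 is the sulfoxide sulfur, drawn as a stereocentre, and it bears O4, a methyl group and C6. The product side has two molecules. One is an acetamide with a vinyl group on its nitrogen: C1-C6 rises to a double bond, and C6 is the methylene end. The other is methanesulfenic acid, with S2 between the methyl group and O4, and the former H1 on O4: S2-O4 drops to a single bond. Each reaction energy is taken between the separate, relaxed molecules of the two sides; all energies are electronic energies in the gas phase; only the level of the energy changes: the geometries are those of B3LYP-D3(BJ)/def2-SVP. From B3LYP-D3(BJ)/def2-SVP to ωB97M-V/def2-TZVP this step's reaction energy goes from 11.0 kcal/mol to 17.7 kcal/mol: the reaction energy shifts by +6.7 kcal/mol. In this class, with 87 steps counted, the median shift is +6.2 kcal/mol and eight of ten fall between +4.6 kcal/mol and +7.3 kcal/mol; this step is among those counted and lies inside that span. With a further step of this class in hand, add 6.2 kcal/mol to the value at B3LYP-D3(BJ)/def2-SVP, and the result estimates its reaction energy at ωB97M-V/def2-TZVP, usually to within 1.6 kcal/mol (how far the span above reaches from its median); that margin is on the change of level alone. On this step: 11.0 kcal/mol plus 6.2 kcal/mol gives 17.2 kcal/mol; the calculation at ωB97M-V/def2-TZVP has 17.7 kcal/mol, a gap of 0.5 kcal/mol, inside the margin.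

How often such an estimate holds was counted on some computed cases of the class; for further cases it may hold less often.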